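State which bonds change in the step `Cc1ccc[n:7]c1.C=C[CH2:8][Cl:1]>>C=C[CH2:8][n+:7]1cccc(C)c1.[Cl-:1]`, in what sequence they change, and how high the barrier is.

The ring of `Cc1ccc[n:7]c1` has six atoms. Its reacting atom is the ring nitrogen N7, and the ring carbon that bears the methyl group is one atom removed from it. In `C=C[CH2:8][Cl:1]` the reacting carbon C8 is a methylene group that carries Cl1 and a vinyl group. N7-C8 forms and C8-Cl1 breaks in the same step. N7 carries a positive formal charge in `C=CC[n+]1cccc(C)c1`, and Cl1 leaves as `[Cl-]`.

The step drawn here, read from left to right, is a Menshutkin-type alkylation of an azine at nitrogen by an alkyl halide.

From the structures one would expect N7 to attack C8 opposite Cl1 and to expel chloride in a single displacement. The forecaster pictured the nitrogen and the chlorine on either side of C8. The forecaster reasoned that both bond changes would occur around one saddle, with no intermediate plateau. It reasoned too that the double bond next to C8 would lower the barrier. It thought that the medium would stabilise the emerging ions. It guessed a value for the barrier from these effects. The forecaster argued that a neutral nitrogen would have to come close before the chlorine could depart. It expected C8-Cl1 to stretch less than N7-C8 would shrink. It expected N7-C8 to run ahead of C8-Cl1. It concluded that the transition state would be central.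

The level is B3LYP-D3(BJ)/ma-def2-SVP (with p functions on hydrogen) in a conductor-like polarizable continuum model of acetonitrile and the energies are given in electronic energy, unless something else is named; a barrier is counted from the complex of the two partners; the geometries were optimised in that medium too. The bond orders are of Wiberg's kind, in the IAO basis.

The first thing to read from the path is the place of the saddle point. Where does the transition state lie? The transition state comes at 39% of the stretch of the path in which the bonds change. Turning to N7-C8 and C8-Cl1, 39% into the stretch of the path in which the bonds change, the electronic energy at B3LYP-D3(BJ)/ma-def2-SVP (with p functions on hydrogen) in a conductor-like polarizable continuum model of acetonitrile stands at 11.9 kcal/mol above the complex of the two partners; N7-C8 is 2.32 Å long (bond order 0.23), C8-Cl1 is 2.36 Å long (0.44). The blind forecast that the transition state would be central does not hold: the two forming and breaking bonds have made 39% of their change in bond order at the transition state, on average: by that measure (under 40% early, over 60% late) it is early; where it lies on the way, in per cent of the stretch, is another measure.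

Next comes the height of the climb. The calculation gives a barrier of 19.9 kcal/mol in electronic energy above the complex of the two partners at ωB97M-V/def2-TZVP//B3LYP-D3(BJ)/ma-def2-SVP (with p functions on hydrogen) in a conductor-like polarizable continuum model of acetonitrile. Beside that stands a barrier of 11.9 kcal/mol in electronic energy above the complex of the two partners at B3LYP-D3(BJ)/ma-def2-SVP (with p functions on hydrogen) in a conductor-like polarizable continuum model of acetonitrile. The blind forecast of 20.0 kcal/mol for the barrier in electronic energy above the complex of the two partners at B3LYP-D3(BJ)/ma-def2-SVP (with p functions on hydrogen) in a conductor-like polarizable continuum model of acetonitrile lies 8.1 kcal/mol over the calculated value.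

The sequence at C8 remains to be settled. Do the two bonds change together or one after the other? The blind forecast that N7-C8 would change before C8-Cl1 along the path does not hold: along the path C8-Cl1 changes before N7-C8. C8-Cl1 reaches half of its change at 37% of the stretch of the path in which the bonds change, and N7-C8 reaches half of its change at 61% of that stretch. For the shape of the path, the blind forecast that the path would run in one stage holds: along the path the bonds change in one stage.

Past the saddle point, the atoms to watch remain N7, C8 and Cl1. For N7-C8 and C8-Cl1 once more, 100% into the stretch of the path in which the bonds change, the electronic energy at B3LYP-D3(BJ)/ma-def2-SVP (with p functions on hydrogen) in a conductor-like polarizable continuum model of acetonitrile stands at 10.8 kcal/mol below the complex of the two partners; N7-C8 is 1.63 Å long (bond order 0.84), C8-Cl1 is 3.02 Å long (0.03). At 100% of that stretch the path is not yet at its end: the energy there lies 12.2 kcal/mol above the minimum at the product end of the path. The calculation arrives at a reaction energy in electronic energy between the minima at the two ends of the path at B3LYP-D3(BJ)/ma-def2-SVP (with p functions on hydrogen) in a conductor-like polarizable continuum model of acetonitrile that comes to -23.0 kcal/mol. With the geometries unchanged, a better level, ωB97M-V/def2-TZVP, gives this step a reaction energy of -15.7 kcal/mol.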